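In `CC[S@@:5](=O)[O:7][CH2:8][C:6](Cl)=[CH2:9]>>CC[S:5](=O)([CH2:9][C:6](Cl)=[CH2:8])=[O:7]` I have to make C9-S5 and break C8-O7. As drawn, from left to right, this step is a [2,3] rearrangement of an allyl sulfinate to an allyl sulfone. I read the left side atom by atom. S5 carries an ethyl group, a doubly bonded oxygen and O7. O7 leads to the methylene carbon C8. C8 is joined to C6, which bears the chlorine. C6 is double-bonded to the terminal methylene carbon C9.

Now the right side. S5 still carries the ethyl group, and it now holds two doubly bonded oxygens and C9. The chlorine stays on C6. C9-C6 drops to a single bond. C6-C8 rises to a double bond. O7-S5 rises to a double bond. So the three-carbon unit has changed the end by which it is attached. At the saddle point, the reacting atoms S5, O7, C8, C6 and C9 form a ring of five atoms.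

I take the geometries as they stand. The saddle point and the minima on both sides were optimised at B3LYP-D3(BJ)/def2-SVP in the gas phase. Every other level is a single point on those geometries. How high is this saddle point above the reactant? How much does that number depend on the level? And what sign does the reaction energy carry at each level?

From here on, what follows is electronic energy at B3LYP-D3(BJ)/def2-SVP in the gas phase, with each barrier counted from the reactant at its lowest located minimum, wherever nothing else is named. The geometry's own level is my reference. I take the shifts from it first, and only then the barriers.

I keep the functional of the geometry and swap the basis set. With B3LYP-D3(BJ)/def2-SVP as the reference, B3LYP-D3(BJ)/6-31G(d)//B3LYP-D3(BJ)/def2-SVP gives a barrier, counted from the reactant at its lowest located minimum, that is 2.1 kcal/mol lower, in electronic energy in the gas phase. One more basis set with that functional. With B3LYP-D3(BJ)/def2-SVP as the reference, B3LYP-D3(BJ)/def2-TZVP//B3LYP-D3(BJ)/def2-SVP gives a barrier, counted from the reactant at its lowest located minimum, that is 7.2 kcal/mol lower, in electronic energy in the gas phase. Now I swap the functional and keep the basis set of the geometry. With B3LYP-D3(BJ)/def2-SVP as the reference, PBE0-D3(BJ)/def2-SVP//B3LYP-D3(BJ)/def2-SVP gives a barrier, counted from the reactant at its lowest located minimum, that is 1.2 kcal/mol higher, in electronic energy in the gas phase. Now I swap both. With B3LYP-D3(BJ)/def2-SVP as the reference, PBE0-D3(BJ)/def2-TZVP//B3LYP-D3(BJ)/def2-SVP gives a barrier, counted from the reactant at its lowest located minimum, that is 5.7 kcal/mol lower, in electronic energy in the gas phase.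

Next I write down the barriers themselves, in the same order, with the reference at the head. The reference has a barrier of 36.5 kcal/mol in electronic energy above the reactant at its lowest located minimum at B3LYP-D3(BJ)/def2-SVP in the gas phase. Next comes a barrier of 34.4 kcal/mol in electronic energy above the reactant at its lowest located minimum at B3LYP-D3(BJ)/6-31G(d)//B3LYP-D3(BJ)/def2-SVP in the gas phase. The third entry is a barrier of 29.3 kcal/mol in electronic energy above the reactant at its lowest located minimum at B3LYP-D3(BJ)/def2-TZVP//B3LYP-D3(BJ)/def2-SVP in the gas phase. The fourth entry is a barrier of 37.7 kcal/mol in electronic energy above the reactant at its lowest located minimum at PBE0-D3(BJ)/def2-SVP//B3LYP-D3(BJ)/def2-SVP in the gas phase. The last of the five is a barrier of 30.8 kcal/mol in electronic energy above the reactant at its lowest located minimum at PBE0-D3(BJ)/def2-TZVP//B3LYP-D3(BJ)/def2-SVP in the gas phase.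

That leaves the two ends of the step, the reactant and the product. I go through the same five levels once more. The reference has a 3.3 kcal/mol reaction energy in electronic energy between the reactant and the product, each at its lowest located minimum at B3LYP-D3(BJ)/def2-SVP in the gas phase. Next I note a -0.2 kcal/mol reaction energy in electronic energy between the reactant and the product, each at its lowest located minimum at B3LYP-D3(BJ)/6-31G(d)//B3LYP-D3(BJ)/def2-SVP in the gas phase. The third entry is a -11.3 kcal/mol reaction energy in electronic energy between the reactant and the product, each at its lowest located minimum at B3LYP-D3(BJ)/def2-TZVP//B3LYP-D3(BJ)/def2-SVP in the gas phase. The fourth entry is a -0.8 kcal/mol reaction energy in electronic energy between the reactant and the product, each at its lowest located minimum at PBE0-D3(BJ)/def2-SVP//B3LYP-D3(BJ)/def2-SVP in the gas phase. I close the round with a -14.7 kcal/mol reaction energy in electronic energy between the reactant and the product, each at its lowest located minimum at PBE0-D3(BJ)/def2-TZVP//B3LYP-D3(BJ)/def2-SVP in the gas phase.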